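`C[Si](C)(C)O[C@H:7]([O:2][CH:1]=[CH2:6])[CH:5]=[CH2:8]`

The ring in which the bonds change has six atoms, C6, C1, O2, C7, C5 and C8, and at the transition state it has the shape of a boat. In the reactant, `[CH2:6]=[CH:1][O:2][C@H:7]([CH:5]=[CH2:8])O[Si](C)(C)C`, no ring is drawn: these atoms form an open chain that runs from the methylene end C6 through C1, O2, C7 and C5 to the methylene end C8, as the labelled structure `C[Si](C)(C)O[C@H:7]([O:2][CH:1]=[CH2:6])[CH:5]=[CH2:8]` shows. C1 and C6 share a double bond, and so do C5 and C8. C1 and C5 each carry one hydrogen. C7 is the stereogenic centre of the molecule, and its four substituents are a hydrogen, O2, C5 and a trimethylsilyloxy group. That group is the only substituent on the six atoms apart from hydrogen, and its silicon, with three methyl groups, stands outside the ring.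

In this single step, C6-C8 forms and O2-C7 breaks, which joins the two methylene ends and cuts the chain at C7. C1-O2 rises to a double bond, and C7-C5 rises to a double bond. C6-C1 drops to a single bond, and C5-C8 drops to a single bond.

The product, `C[Si](C)(C)O/C=C\CCC=O`, with labels `C[Si](C)(C)O/[CH:7]=[CH:5]\[CH2:8][CH2:6][CH:1]=[O:2]`, is an open-chain isomer of the reactant. C1, which keeps its hydrogen, is now an aldehyde carbon with O2 as its carbonyl oxygen. From C1 the chain runs through the methylene groups C6 and C8 to C5, which is double-bonded to C7. The trimethylsilyloxy group stays on C7, which keeps its hydrogen and is no longer stereogenic. As drawn, the trimethylsilyloxy group and C8 stand cis across the double bond between C7 and C5.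

This reaction's class has a card, which rests on 41 reactions of our own computing; each is, as drawn, a Claisen-type [3,3]-sigmatropic rearrangement of an allyl vinyl or allyl aryl ether, sulfide or amine, and has a path that joins its two ends; all of them are computed here along the path that passes through a boat-shaped saddle point and forms the new stereogenic double bond in the (Z) form, and start from a 4-substituted allyl vinyl ether. A barrier counts from the minimum at the reactant end of the path; all energies are electronic, at ωB97M-V/def2-TZVP//B3LYP-D3(BJ)/def2-SVP in the gas phase. Eight of ten barriers of the card lie between 31.5 kcal/mol and 34.2 kcal/mol; the median is 32.3 kcal/mol. How far such an estimate carries, the members show: left out in turn and given the median of the others, they are missed by 1.2 kcal/mol on the mean; for 90% of them the estimate lies within two kcal/mol. Left out in its turn, this reaction is given 32.3 kcal/mol. Its calculated barrier is 30.7 kcal/mol. Against the card's middle eight tenths this barrier lies under the span's lower end. At 1.6 kcal/mol too high, the estimate's miss is about as large as the card's mean error of 1.2 kcal/mol. At the saddle point, for C6-C8 the card's middle eight tenths run from 2.44 Å to 2.56 Å, the card's estimate is 2.50 Å, the calculated length 2.56 Å; for O2-C7 the card's middle eight tenths run from 1.98 Å to 2.06 Å, the card's estimate is 2.01 Å, the calculated length 2.08 Å. By how far its bonds have changed, this is a central transition state.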